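`C[C:4](C)=[N+:2](C1CC1)[B-:7](F)(F)[CH2:5][CH:1]=[CH2:9]`

How far apart do the two kinds of energy put the reaction energy of this step, and what margin do I keep on a further step?

The ring of atoms in which the bonds change runs B7, N2, C4, C9, C1, C5 and back to B7, six atoms in all, and the reaction as drawn is `C[C:4](C)=[N+:2](C1CC1)[B-:7](F)(F)[CH2:5][CH:1]=[CH2:9]>>C[C:4](C)([CH2:9][CH:1]=[CH2:5])[N:2](C1CC1)[B:7](F)F`. As drawn, from left to right, this step is a transfer of the allyl group from boron to the imine carbon within the adduct of an allylborane with an imine, over a ring of six, giving an aminoborane.

The left side is one molecule: an imine with its double bond N2-C4, whose nitrogen also holds boron B7. B7 holds the allyl chain through the methylene end C5, and the double bond of that chain is C1-C9. As drawn, N2 carries a formal plus charge and B7 a formal minus charge. The right side is again one molecule, an aminoborane, in which N2 and B7 are neutral and B7 is three-coordinate. Its allyl chain is bonded to C4 through C9, and C5 is now the free methylene end. The new bond on the product side is C9-C4, and the bond that is gone is C5-B7. In the same step N2-C4 drops to a single bond, C9-C1 drops to a single bond and C1-C5 rises to a double bond. C4 carries two methyl groups and no hydrogen on either side. N2 carries a cyclopropyl group, and B7 carries two fluorine atoms.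

For both reaction energies the reactant side's energy is taken off the product side's: a difference between the reactant and the product, each at its lowest located minimum; the class is one in which one molecule becomes another; a single level serves throughout, B3LYP-D3(BJ)/def2-SVP in the gas phase, for geometries and harmonic frequencies too; the free energies refer to 298.15 K and to ideal gases at 1 atm each; by the entropy term is meant minus the temperature times the step's change of entropy: plus where entropy falls, minus where it rises. In electronic energy the reaction energy is -15.5 kcal/mol, in free energy -13.1 kcal/mol: this step's correction comes to +2.4 kcal/mol. The entropy term, taken alone, is +0.7 kcal/mol: the number of molecules does not change, so translation stays and most of rotation too; what is left of the correction, +1.7 kcal/mol, is zero-point energy and thermal enthalpy. Over 17,607 computed steps of every class in which one molecule becomes another (up to 26 non-hydrogen atoms), the median of the corrections is +0.1 kcal/mol and four in five fall between -1.6 kcal/mol and +3.1 kcal/mol; for a step whose class is not counted, that gives the rule by the count of molecules: the electronic reaction energy as it stands, margin 3.0 kcal/mol. For the 192 steps counted in this class alone the correction has a median of +1.5 kcal/mol and spans +0.5 kcal/mol to +2.6 kcal/mol in four cases of five; this step lies inside that range. To estimate the reaction energy in free energy of a further step of this class, add 1.5 kcal/mol to its electronic reaction energy and allow a margin of 1.1 kcal/mol, the greatest distance from the median inside that range; at least four in five of the counted steps lie within it; the two margins come from how far the corrections scatter; the error of the level itself is in neither; 1.1 kcal/mol on a median correction of 1.5 kcal/mol: more than half: what the class adds for a further step is the direction of the correction more than a number. This step by the count of molecules: -15.5 kcal/mol unchanged, against -13.1 kcal/mol from the calculation, a gap of 2.4 kcal/mol, inside the count's margin of 3.0 kcal/mol. With the class's median instead, -15.5 kcal/mol plus 1.5 kcal/mol makes -14.0 kcal/mol, 0.9 kcal/mol away from the computed -13.1 kcal/mol, inside the class's margin of 1.1 kcal/mol; the nearer estimate is the class's.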